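The groups at the reacting atoms can be read from the drawing: `C[c:1]1c(=O)o[cH:7][cH:4][cH:8]1.OC[C:3]#[CH:6]>>C[C@:1]12C(=O)O[C@H:7]([CH:4]=[CH:8]1)[CH:6]=[C:3]2CO`.

The step drawn here, read from left to right, is a Diels-Alder reaction of a 2-pyrone with an alkyne.

On the left stand two molecules. One is a six-membered ring of five carbons and one oxygen, a cyclic ester whose carbonyl carbon is bonded to the ring oxygen. The methyl group sits on C1, which stands next to the carbonyl carbon; C7 carries a hydrogen and stands next to the ring oxygen. The other molecule is a terminal alkyne: C6 carries a hydrogen, and C3 carries a hydroxymethyl group. On the right stands one bicyclic molecule with C1 and C7 as its bridgeheads, connected by three bridges of two atoms each: the ester unit, C8 and C4, and C3 and C6. Two bonds are new: C1-C3 joins the methyl-bearing ring carbon to the alkyne carbon with the hydroxymethyl group, and C7-C6 joins the ring carbon next to oxygen to the terminal alkyne carbon. No bond between labelled atoms is gone. C1-C8 and C4-C7 drop to single bonds, and C8-C4 rises to a double bond. C3-C6, a triple bond on the left, is a double bond on the right.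

Both reaction energies are taken between the separate, relaxed molecules of the two sides, the reactant side's energy being taken off the product side's; the class is one in which two molecules become one; the geometries, the harmonic frequencies and the energies all come from one level, B3LYP-D3(BJ)/def2-SVP in the gas phase; free energies are for ideal gases at 298.15 K, each species at 1 atm. For this step the calculation gives a reaction energy of -37.7 kcal/mol in electronic energy and of -19.0 kcal/mol in free energy: its correction is +18.7 kcal/mol. Two molecules end as one, so free motion has turned into vibration: the entropy term alone comes to +15.6 kcal/mol; zero-point energy and thermal enthalpy make up the other +3.1 kcal/mol of the correction. For the 22,021 computed steps of whatever class in which two molecules become one, the largest with 28 non-hydrogen atoms, the corrections centre on a median of +18.1 kcal/mol, with four in five between +16.1 kcal/mol and +19.7 kcal/mol; without a class to go by, the estimate is the electronic reaction energy plus 18.1 kcal/mol, give or take 2.0 kcal/mol. That count is mostly of cycloadditions, though, and a whole class of any kind can lie outside its margin, often at about 15 kcal/mol. Within the class, over 389 counted steps, the correction has its median at +18.1 kcal/mol; +16.6 kcal/mol to +18.9 kcal/mol holds four of five; the step told here stands inside that range. The class's rule gives a further step's reaction energy in free energy as its electronic reaction energy plus 18.1 kcal/mol, give or take 1.5 kcal/mol, as far as that range reaches from the median; it is the correction's spread that the margin measures: how accurate the reaction energy is at this level is another matter. Here the rule by the count of molecules yields -19.6 kcal/mol and the calculation -19.0 kcal/mol: a gap of 0.6 kcal/mol, inside that rule's margin of 2.0 kcal/mol. With the class's median instead, -37.7 kcal/mol plus 18.1 kcal/mol makes -19.6 kcal/mol, 0.6 kcal/mol away from the computed -19.0 kcal/mol, inside the class's margin of 1.5 kcal/mol; on this step neither rule is the closer.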